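`C[CH2:4][OH:9].COCC[C:2](C)=[O:6]>>C[CH:4]=[O:9].COCC[C@H:2](C)[OH:6]`

`C[CH2:4][OH:9].COC(=O)OC[C:2](C)=[O:6]>>C[CH:4]=[O:9].COC(=O)OC[C@H:2](C)[OH:6]`

The pair shown is made of two reactions of a single class: each time, from left to right as drawn, an uncatalysed transfer of two hydrogens from an alcohol to a carbonyl group.

Both reactions have the same alcohol on the left-hand side: ethanol, with H4 on C4 and H9 on O9. Beside it stands a methyl ketone with C2 as its carbonyl carbon, and C2 also carries a methylene. In the methoxymethyl member that methylene bears the methoxymethyl group. In the methoxycarbonyloxy member it bears the methoxycarbonyloxy group. On the right-hand side of each reaction stand acetaldehyde, made from the ethanol, and a secondary alcohol, made from the ketone.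

The bond changes are the same in both members. The right-hand side has the new bonds H4-C2 and H9-O6, and the bonds H4-C4 and O9-H9 are gone. C4-O9 rises to a double bond, and C2-O6 drops to a single bond.

The changed group is joined to the methylene through carbon in the methoxymethyl member and through oxygen in the methoxycarbonyloxy member. It stands on no atom whose bonds change, but on a neighbour of one: the methylene lies between it and C2. On the right-hand side it keeps that place, now in the secondary alcohol, where C2 bears the former H4 and O6 bears the former H9.

The same structures, those optimised at B3LYP-D3(BJ)/def2-SVP, are used at both levels; only the level changes; the reaction energies stay electronic and in the gas phase; lower means more negative or less positive, and a lower member is named only where the two differ by more than 1.0 kcal/mol; one definition serves both members: right-hand side less left-hand side, taken between the separate, relaxed molecules of the two sides.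

At B3LYP-D3(BJ)/def2-SVP, -0.1 kcal/mol is computed as the reaction energy of the methoxymethyl member, -1.1 kcal/mol as that of the methoxycarbonyloxy member; with a difference of 1.0 kcal/mol no lower member is named.

Taken at ωB97M-V/def2-TZVP, the reaction energy is 1.1 kcal/mol in the methoxymethyl member's case and -0.1 kcal/mol in the methoxycarbonyloxy member's: the methoxycarbonyloxy member is lower in reaction energy by 1.2 kcal/mol.

Run the methoxycarbonyloxy member's reaction forwards and the methoxymethyl member's backwards, on paper: the energy of that exchange is the methoxycarbonyloxy member's reaction energy less the methoxymethyl member's.

Between B3LYP-D3(BJ)/def2-SVP and ωB97M-V/def2-TZVP the shifts in reaction energy are +1.2 kcal/mol for the methoxymethyl member, +1.0 kcal/mol for the methoxycarbonyloxy member; the difference reads -1.0 kcal/mol at B3LYP-D3(BJ)/def2-SVP and -1.2 kcal/mol at ωB97M-V/def2-TZVP and so changes by 0.2 kcal/mol.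

For 249 counted pairs from 225 reactions of the class, a reaction energy shifts by 0.6 kcal/mol in the median, a difference by 0.5 kcal/mol (sizes only); eight in ten differences change by 1.2 kcal/mol at most; a lower member is named at B3LYP-D3(BJ)/def2-SVP in 157 pairs; at ωB97M-V/def2-TZVP that member stays lower in 139, gives way in none, and the call is too close in 18; the pairs counted for the class include this pair.

Looking ahead to the next pair of this class, take the difference at ωB97M-V/def2-TZVP to be its value at B3LYP-D3(BJ)/def2-SVP: within 1.2 kcal/mol of that value eight times out of ten; the ranking is kept in 139 of 157 ranked pairs; a difference changes by 0.5 kcal/mol in the median, a reaction energy on its own shifts by 0.6 kcal/mol: more, though not twice as much; the 1.2 kcal/mol reflects how the differences scatter, not how accurate either level is.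

This pair: a change of 0.2 kcal/mol in the difference, within the 1.2 kcal/mol that covers eight pairs in ten; and a ranking is possible at ωB97M-V/def2-TZVP (the methoxycarbonyloxy member lower) but not at B3LYP-D3(BJ)/def2-SVP.

How often such an estimate holds was counted on some computed cases of the class; for further cases it may hold less often.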